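As drawn, `COC(=O)C[CH2:3][C:1](=[O:2])[N-:5][N+:9](C)(C)C>>COC(=O)C[CH2:3][N:5]=[C:1]=[O:2].C[N:9](C)C` has three methyl groups on the cationic nitrogen N9 and an acyl carbon, C1, on the anionic nitrogen N5. The step drawn here, read from left to right, is a Curtius-type rearrangement of an N-acyl aminimide, the carbon group passing from the acyl carbon to nitrogen as the tertiary amine leaves. The reactant `COC(=O)C[CH2:3][C:1](=[O:2])[N-:5][N+:9](C)(C)C` has its two formal charges on adjacent atoms: the negative one on N5, the positive one on N9. C1 holds a double bond to O2 and a single bond to the methylene carbon C3. A second methylene group links C3 to the carbonyl carbon of a methyl ester. C3-C1 breaks and N5-N9 breaks. C3-N5 forms, and C1-N5 rises to a double bond. The product `COC(=O)C[CH2:3][N:5]=[C:1]=[O:2]` is an isocyanate, in which N5 is uncharged and bears C3 as its new neighbour, and C1 now bears two double bonds, one to N5 and one to O2. The other product, `C[N:9](C)C`, holds N9 as an uncharged amine nitrogen. Gas phase, electronic energies, barriers from the reactant at its lowest located minimum; the geometries come from B3LYP-D3(BJ)/def2-SVP. +2.2 kcal/mol: by so much this step's barrier moves from B3LYP/def2-SVP, 33.8 kcal/mol, to B3LYP-D3(BJ)/def2-SVP, 36.0 kcal/mol. In its class 33 steps are computed alike, median move +1.9 kcal/mol; eight of ten moves range from +1.3 kcal/mol to +2.1 kcal/mol: this step lies over the upper end of that span. For a next step computed alike expect the barrier at B3LYP-D3(BJ)/def2-SVP within 0.6 kcal/mol of its barrier at B3LYP/def2-SVP plus the class's median: in the class itself that held for eight of ten or more of the steps. If nothing is added, this step's barrier at B3LYP/def2-SVP is 2.2 kcal/mol off the one at B3LYP-D3(BJ)/def2-SVP; the median puts the sum at 35.7 kcal/mol, a distance of 0.3 kcal/mol: within the allowance; the allowance is the longer of the span's two sides from the median, so a step beyond the end nearer the median can still lie within the allowance. The 33 steps counted include this step.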